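Let me start with what the two paths share. Both begin from the same pair: the diene `C[Si](C)(C)O[C:4]([CH:8]=[CH2:7])=[CH2:9]` and thioformaldehyde, `[CH2:5]=[S:3]`. C4 carries the trimethylsilyloxy group, and that is the inner substituent. C8 is the other inner carbon of the diene. C9 and C7 are the two ends of the diene, and C5 and S3 are the two ends of its partner. Two new single bonds will join these four ends and close a ring. Whichever end goes where, the drawn changes inside the old skeleton are shared. C4-C8 rises to a double bond. C9-C4 drops to a single bond. C8-C7 drops to a single bond. C5-S3 drops to a single bond. Each product as drawn has a six-membered ring with one sulfur in it. Good. That part is settled.

Now the fork. It comes down to which end pairs with which. The sulfur far from inner substituent path is drawn as `C[Si](C)(C)O[C:4]([CH:8]=[CH2:7])=[CH2:9].[CH2:5]=[S:3]>>C[Si](C)(C)O[C:4]1=[CH:8][CH2:7][S:3][CH2:5][CH2:9]1`. Here C9-C5 forms and C7-S3 forms, and the product is `C[Si](C)(C)O[C:4]1=[CH:8][CH2:7][S:3][CH2:5][CH2:9]1`. I count around that ring: two carbons stand between S3 and C4, whichever way round I go. The sulfur near inner substituent path swaps the partners, as `C[Si](C)(C)O[C:4]([CH:8]=[CH2:7])=[CH2:9].[CH2:5]=[S:3]>>C[Si](C)(C)O[C:4]1=[CH:8][CH2:7][CH2:5][S:3][CH2:9]1`. Here C7-C5 forms and C9-S3 forms, and the product is `C[Si](C)(C)O[C:4]1=[CH:8][CH2:7][CH2:5][S:3][CH2:9]1`. In that ring, C9 alone stands between S3 and C4 on the short way round.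

So I have my questions. How far have the new bonds come at each transition state? How high is each barrier? Can a winner be named at all? And what sets the two transition states apart? I need a yardstick for the bonds. The bond orders are of Wiberg's kind, in the IAO basis and the charges are IAO charges, at B3LYP-D3(BJ)/def2-SVP.

I follow the sulfur far from inner substituent path to its saddle point, where C9-C5 and C7-S3 are forming. On average the two forming bonds stand at 23% of their change in bond order at the transition state of the sulfur far from inner substituent path. Now I do the same for the other pairing, where C7-C5 and C9-S3 are forming. On average the two forming bonds stand at 27% of their change in bond order at the transition state of the sulfur near inner substituent path.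

Next come the energies, and I fix the convention now. Energies are given in electronic energy at ωB97M-V/def2-TZVP//B3LYP-D3(BJ)/def2-SVP in the gas phase and a barrier is counted from the separated molecules, unless something else is named. I set the two barriers side by side: the barrier in electronic energy above the separated molecules at ωB97M-V/def2-TZVP//B3LYP-D3(BJ)/def2-SVP in the gas phase on the sulfur far from inner substituent path, 6.0 kcal/mol, and that on the sulfur near inner substituent path, 6.3 kcal/mol, are about the same. I write that as a gap as well: the barrier in electronic energy above the separated molecules at ωB97M-V/def2-TZVP//B3LYP-D3(BJ)/def2-SVP in the gas phase of the sulfur near inner substituent path and that of the sulfur far from inner substituent path lie 0.3 kcal/mol apart, which counts as about the same. So, the verdict. The sulfur far from inner substituent path and the sulfur near inner substituent path lie too close to name a winner.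

That settles the energy question, and I move on to the transition states themselves. Where on the path do they stand? The transition state is early in both paths. How evenly do the two new bonds share the work? The synchronicity at the transition state of the sulfur far from inner substituent path, 0.76, is smaller than that at the transition state of the sulfur near inner substituent path, 0.94. Which bond has come further on the sulfur near inner substituent path? At the transition state of the sulfur near inner substituent path, C7-C5 and C9-S3 are about equally far along.

Charges next, one atom at a time. What does C5 carry? The charge on C5 at the transition state of the sulfur near inner substituent path, -0.38 e, is more negative than that at the transition state of the sulfur far from inner substituent path, -0.35 e. And S3? The charge on S3 at the transition state of the sulfur far from inner substituent path, -0.11 e, is more negative than that at the transition state of the sulfur near inner substituent path, -0.06 e. I turn to the diene ends now. The sulfur far from inner substituent path shows -0.31 e on C9 at the transition state of the sulfur far from inner substituent path and -0.23 e on C7. The sulfur near inner substituent path shows -0.24 e on C7 at the transition state of the sulfur near inner substituent path and -0.30 e on C9.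

That leaves the two products. How do they compare? The reaction energy in electronic energy between the separate, relaxed molecules of the two sides at ωB97M-V/def2-TZVP//B3LYP-D3(BJ)/def2-SVP in the gas phase on the sulfur far from inner substituent path, -48.2 kcal/mol, and that on the sulfur near inner substituent path, -47.5 kcal/mol, are about the same. One more pair of numbers remains, and I put it down last. The barrier in electronic energy above the separated molecules at B3LYP-D3(BJ)/def2-SVP in the gas phase on the sulfur far from inner substituent path, -1.5 kcal/mol, and that on the sulfur near inner substituent path, -1.1 kcal/mol, are about the same.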